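Notes to self, on one azide.

Ester and azide sit on the same three-carbon unit: the methyl ester group on the central carbon, the azide on one methylene end, the other methylene end free.

The step as drawn: `COC(=O)[C:3](=[CH2:7])[CH2:9][N:1]=[N+:6]=[N-:4]>>COC(=O)[C:3]([CH2:7][N:4]=[N+:6]=[N-:1])=[CH2:9]`.

Left of the arrow, C3 carries the ester group and has two neighbours in the chain: C7, a plain methylene end joined to C3 by a double bond, and C9, a methylene joined to C3 by a single bond and carrying the azide through N1. The azide runs N1, N6, N4, with the formal plus charge on N6 and the formal minus charge on N4. Read as one chain, C7, C3, C9, N1, N6, N4 makes six atoms, with C7 and N4 at its two ends. The ester group therefore sits next to both C7 and C9, on neither of them directly. Right of the arrow, the azide hangs on C7 through N4, the formal minus charge stands on N1, and C9 is the plain methylene end. Comparing the two sides: N4-C7 forms and N1-C9 breaks, while C3-C7 drops to a single bond and C9-C3 rises to a double bond. C3 keeps the ester group throughout.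

The step drawn here, read from left to right, is a [3,3]-sigmatropic shift of an allylic azide (Winstein rearrangement). The molecules on the two sides of this step are the same, though atoms have changed places: the step is degenerate.

Conventions for these notes: here the level is B3LYP-D3(BJ)/def2-SVP in the gas phase, energies are told in electronic energy and a barrier is measured from the minimum at the reactant end of the path, save where something else is named. Likewise, bond orders are Wiberg bond orders in the IAO basis.

Atoms to watch along the path: N4 and C7 on one side of the chain, N1 and C9 on the other. 3% into the stretch of the path in which the bonds change, the electronic energy at B3LYP-D3(BJ)/def2-SVP in the gas phase stands at 8.8 kcal/mol above the minimum at the reactant end of the path; N4-C7 is 2.60 Å long (bond order 0.05), N1-C9 is 1.53 Å long (0.88).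

Where does the transition state lie on this stretch? The transition state is reached at 50% of the stretch of the path in which the bonds change. And measured by bond order? The two forming and breaking bonds have made 50% of their change in bond order at the transition state, on average: by that measure (under 40% early, over 60% late) it is central; where it lies on the way, in per cent of the stretch, is another measure. The path runs in one stage.

How high is the transition state? The calculation finds a barrier that comes to 24.9 kcal/mol above the minimum at the reactant end of the path, in electronic energy at B3LYP-D3(BJ)/def2-SVP in the gas phase. Next to it stands a barrier that comes to 26.5 kcal/mol above the minimum at the reactant end of the path, in electronic energy at ωB97M-V/def2-TZVP//B3LYP-D3(BJ)/def2-SVP in the gas phase.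

Now N4-C7 and N1-C9 at the transition state. 50% into the stretch of the path in which the bonds change, the electronic energy at B3LYP-D3(BJ)/def2-SVP in the gas phase stands at 24.9 kcal/mol above the minimum at the reactant end of the path; N4-C7 is 2.04 Å long (bond order 0.40), N1-C9 is 2.05 Å long (0.40). The path goes on beyond the point at 50% of that stretch: the energy there is still 24.9 kcal/mol above the minimum at the product end of the path. The calculation gives a reaction energy that comes to 0.0 kcal/mol between the minima at the two ends of the path, in electronic energy at B3LYP-D3(BJ)/def2-SVP in the gas phase.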